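Trust nothing that cannot be read off the drawing, so start there. The step as drawn is `[CH:6]#[N+:1][CH2-:3].CCO[C:9]1=[CH:4]CCCC1>>CCO[C@@:9]12CCCC[C@@H:4]1[CH2:3][N:1]=[CH:6]2`. As drawn, from left to right, this step is a 1,3-dipolar cycloaddition of a nitrile ylide to an alkene.

Take the alkene. C9 sits in the six-membered ring and carries the ethoxy group, so one end of the double bond holds an oxygen. Its neighbour C4 sits in the same ring and carries one hydrogen, so the two ends of that double bond differ. Now take the ylide. C6 carries one hydrogen and a triple bond to N1, and N1 has the formal positive charge. C3 is the methylene end, with the formal negative charge and a single bond to N1. The two ends of the ylide differ as well.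

Two bonds form as drawn, C6-C9 and C3-C4, while C9-C4 drops to a single bond and C6-N1 drops from a triple to a double bond. C3 and C6 both sit on N1, so the new bonds close a ring through N1. The drawn product has a five-membered ring with one nitrogen, sharing an edge with the six-membered ring, and a carbon-nitrogen double bond in the five-membered ring. There C9 bears the ethoxy group, C6, C4 and a ring carbon, while C4 bears C3, C9, a ring carbon and one hydrogen.

The drawing stops there: an arrow carries no distance and no energy. Those have to come from a calculation. Energies are given in electronic energy at B3LYP-D3(BJ)/def2-SVP in the gas phase and a barrier is counted from the complex of the two partners, unless something else is named. The bond orders are of Wiberg's kind, in the IAO basis and the charges are IAO charges.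

How far apart do C6 and C9 stand, and C3 and C4, where the stretch opens? 1% of the way along the stretch of the path in which the bonds change, the electronic energy at B3LYP-D3(BJ)/def2-SVP in the gas phase lies 13.9 kcal/mol above the complex of the two partners; C6-C9 measures 2.76 Å (bond order 0.05), C3-C4 measures 2.72 Å (0.05).

Where, then, does the transition state lie? The transition state lies at 30% of the stretch of the path in which the bonds change.

And how high is it? The climb comes out as a barrier of 19.9 kcal/mol in electronic energy above the complex of the two partners at B3LYP-D3(BJ)/def2-SVP in the gas phase. Beside it stands a barrier of 21.2 kcal/mol in electronic energy above the complex of the two partners at ωB97M-V/def2-TZVP//B3LYP-D3(BJ)/def2-SVP in the gas phase.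

Is that saddle point early or late, judged by the two forming bonds? At the transition state the two forming bonds stand, on average, at 26% of their change in bond order; under 40% counts as early and over 60% as late, so it is early; the per cent of the stretch measures something else, the place on the way.

And where the stretch is almost spent, what do C6-C9 and C3-C4 measure? 98% of the way along the stretch of the path in which the bonds change, the electronic energy at B3LYP-D3(BJ)/def2-SVP in the gas phase lies 42.6 kcal/mol below the complex of the two partners; C6-C9 measures 1.73 Å (bond order 0.87), C3-C4 measures 1.63 Å (0.96).

The point at 98% of that stretch is not the path's end: its energy stands 11.6 kcal/mol above the minimum at the product end of the path. The calculation gives a reaction energy of -54.2 kcal/mol in electronic energy between the minima at the two ends of the path at B3LYP-D3(BJ)/def2-SVP in the gas phase. This step's reaction energy is better taken from ωB97M-V/def2-TZVP, which on the same geometries gives -63.1 kcal/mol.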